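What sits on the reacting atoms in `N#Cc1cccc([C@H:8]2[CH2:6][C@@H:11]3[CH:2]=[CH:1][C@H:5]2[CH:9]=[CH:3]3)c1>>N#Cc1cccc([CH:8]=[CH2:6])c1.[cH:11]1[cH:2][cH:1][cH:5][cH:9][cH:3]1`? C8 bears one hydrogen and an aryl ring with a cyano group meta to the point of attachment, and its neighbour C6 is a methylene carbon.

The step drawn here, read from left to right, is a retro-Diels-Alder loss of an alkene from a bicyclooctadiene to an arene.

What is the reactant, then? It is a bicyclic skeleton of eight ring carbons with two bridgeheads, C11 and C5, and three bridges span them. The two-carbon bridges C2-C1 and C9-C3 each hold a double bond. The third bridge, C6-C8, is saturated, with C6 bound to C11 and C8 bound to C5. Each bridgehead carries one hydrogen and three ring carbons.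

And the product side? You find two molecules there. One is benzene, whose six ring atoms are C11, C2, C1, C5, C9 and C3. The other is a styrene: C8 and C6 make up its vinyl group, and the cyano group stands meta to that vinyl group on the aryl ring.

Which bonds are gone? C11-C6 breaks, and C5-C8 breaks. Which are new? No pair of atoms is newly joined on the product side, as you can check atom by atom. C8-C6 rises to a double bond. C11-C2, C11-C3, C1-C5 and C5-C9 gain double-bond character as ring bonds of benzene. C2-C1 and C9-C3, drawn double in the reactant, are ring bonds of benzene on the product side.

By reaction energy is meant the difference between the separate, relaxed molecules of the two sides; electronic energies in the gas phase are used throughout; one set of geometries, optimised at B3LYP-D3(BJ)/def2-SVP, serves both levels.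

For this step the calculation gives a reaction energy of -8.0 kcal/mol at B3LYP-D3(BJ)/def2-SVP and of -2.4 kcal/mol at ωB97M-V/def2-TZVP: a shift of +5.6 kcal/mol.

Among the 174 steps counted for this class, the shift has a median of +3.6 kcal/mol, eight of ten from +2.5 kcal/mol to +5.3 kcal/mol; among those counted, this step lies over that span.

Given a further step of the class, the reaction energy at ωB97M-V/def2-TZVP is estimated as the one at B3LYP-D3(BJ)/def2-SVP plus 3.6 kcal/mol; 1.7 kcal/mol is the margin, as far as that span reaches from the median; that margin is on the change of level alone.

For this step the rule yields -8.0 kcal/mol plus 3.6 kcal/mol, that is -4.4 kcal/mol; the calculation at ωB97M-V/def2-TZVP has -2.4 kcal/mol, 2.0 kcal/mol away, outside the margin; taken over unchanged, the value at B3LYP-D3(BJ)/def2-SVP would lie 5.6 kcal/mol from the one at ωB97M-V/def2-TZVP.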